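Bonds to account for in `c1ccc([N+:3](=[CH2:5])[O-:4])cc1.C[Se][CH:1]=[CH2:7]>>C[Se][C@H:1]1[O:4][N:3](c2ccccc2)[CH2:5][CH2:7]1`: C5-C7 and O4-C1 are the two that form. The step drawn here, read from left to right, is a 1,3-dipolar cycloaddition of a nitrone to an alkene. Partner A is `[CH2:5]=[N+:3]([O-:4])c1ccccc1`, which bears N3, O4 and C5, and partner B is `[CH2:7]=[CH:1][Se]C`, which bears C1 and C7. No bond breaks as drawn, but C5-N3 drops to a single bond, and C7-C1 drops to a single bond. N3 carries the phenyl ring and sits between O4 and C5, with a formal positive charge on N3 and a formal negative charge on O4. C1 carries the methylseleno group, and C7 is the methylene end of the alkene. C5 is a methylene end too. So C5 meets C7, O4 meets C1, and a five-membered ring closes. Open questions: which of the two new bonds has come further at the saddle point, which partner gives electrons, what does bending each partner cost, how high is the barrier, and where does the step end?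

Now the transition state: exo, with the reacting atoms in a ring of five atoms. By bond order is meant the Wiberg bond order in the IAO basis, by charge the IAO charge, at B3LYP-D3(BJ)/def2-SVP. The saddle point shows lengths of 2.11 Å for C5-C7 and 2.35 Å for O4-C1 at the transition state. The finished ring has C5-C7 at 1.53 Å at the product end of the path and O4-C1 at 1.43 Å. In bond order, the bond order of C5-C7 at the transition state, 0.42, is larger than that of O4-C1, 0.24. Of the old bonds of partner A, the optimised structure has C5-N3 with a bond order of 1.33 at the transition state and N3-O4 with a bond order of 1.21. Counted over the whole path, C5-C7 stands at 42% of its change in bond order, and O4-C1 stands at 25% of its change in bond order. Along the path C5-C7 changes before O4-C1. This is an early transition state, and the path has a single stage.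

Which way do the electrons go? Partner B has given up 0.07 e of charge at the transition state, and partner A has taken up 0.07 e of charge at the transition state. On the orbital side, the gap from the HOMO of partner B to the LUMO of partner A at B3LYP-D3(BJ)/def2-SVP, 4.1 eV, is smaller than the gap from the HOMO of partner A to the LUMO of partner B at B3LYP-D3(BJ)/def2-SVP, 6.1 eV.

Now energies: energies are given in electronic energy at ωB97M-V/def2-TZVP//B3LYP-D3(BJ)/def2-SVP in the gas phase and a barrier is counted from the separated molecules, unless something else is named. What does the bending cost? The electronic distortion energy of partner B at B3LYP-D3(BJ)/def2-SVP in the gas phase, 7.1 kcal/mol, is smaller than that of partner A, 10.1 kcal/mol. Against that cost stands an electronic interaction energy of -16.1 kcal/mol between the two distorted partners at the transition state at B3LYP-D3(BJ)/def2-SVP in the gas phase.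

How high is the climb? The calculation gives a 7.3 kcal/mol barrier at ωB97M-V/def2-TZVP//B3LYP-D3(BJ)/def2-SVP in the gas phase, in electronic energy, above the separated molecules. And where does the step end? The closed ring comes out with a -39.7 kcal/mol reaction energy at ωB97M-V/def2-TZVP//B3LYP-D3(BJ)/def2-SVP in the gas phase, in electronic energy, between the separate, relaxed molecules of the two sides.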